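`C=N/[CH:8]=[C:3](/[OH:4])[C:6](N)=O`

A hydroxyl group and an amide group share C3, the carbon that carries the double bond to C8, in the reaction `C=N/[CH:8]=[C:3](/[OH:4])[C:6](N)=O>>[H]/[O+:4]=[C-:3]/[CH:8](N=C)[C:6](N)=O`. The bonds that change in this step: a carbon-carbon bond forms, a carbon-carbon bond breaks, a carbon-oxygen single bond becomes a double bond and a carbon-carbon double bond becomes a single bond; the members of its class, steps that start from one molecule, drawn from a public data set and recomputed here, share this pattern. The class takes in which changing bonds share an atom and leaves out all else in a structure; in size the members go up to 10 non-hydrogen atoms. The reactant is an open-chain enol. C3 bears the hydroxyl oxygen O4, the amide carbon C6 and the double bond to C8. C8 bears one hydrogen and a nitrogen, and that nitrogen is joined by a double bond to a methylene end. C6 carries a carbonyl oxygen and an amino group, which make it the carbon of a primary amide. The amide group changes its carbon: C6-C8 forms and C6-C3 breaks, between two carbons that are bonded to each other. C3-C8 drops to a single bond, and C3-O4 rises to a double bond. At the saddle point C3, C6 and C8 form a three-membered ring, with O4 outside it. In the product, C8 is a saturated carbon that bears the amide group, the nitrogen, its hydrogen and C3. C3 has two bonded neighbours, C8 and O4, and carries a formal negative charge, while O4 carries a formal positive charge. Both barriers count from the minimum at the reactant end of the path, at B3LYP-D3(BJ)/def2-SVP, with geometries and harmonic frequencies of that level, as an ideal gas at 298.15 K and 1 atm; in this class one molecule passes through the saddle point. A Gibbs free energy of activation adds to the electronic barrier the changes in zero-point energy, thermal enthalpy and, times minus the temperature, entropy. The electronic barrier of this step, 81.5 kcal/mol, becomes 78.7 kcal/mol in free energy: the correction amounts to -2.8 kcal/mol. One molecule keeps its translation and nearly all its rotation: the entropy term alone comes to -0.6 kcal/mol. 65 steps of the class are counted: their median correction is -1.3 kcal/mol, and four of five run from -2.2 kcal/mol to -0.6 kcal/mol; this step's correction lies under that range. With 1.3 kcal/mol taken off, the electronic barrier met the barrier in free energy within 0.9 kcal/mol in at least four of five counted steps; the same serves for a further step of the class. Applied here the rule yields 80.2 kcal/mol, the calculation 78.7 kcal/mol; that leaves 1.5 kcal/mol, which is outside the margin.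

How often such an estimate holds was counted on some computed cases of the class; for further cases it may hold less often.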